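One bond has to be made in `CC(C)C[C:4]([C-:6](C(F)(F)F)[N+:8](C)=[CH2:3])=[O:2]>>CC(C)C[C:4]1=[C:6](C(F)(F)F)[N:8](C)[CH2:3][O:2]1`, C3-O2, and none has to be broken outright. C3 is the methylene end of the reactant and O2 is the carbonyl oxygen on C4, so the new link closes a ring through N8 and C6. The same drawing also shows N8-C3 dropping to a single bond, C4-O2 dropping to a single bond, and C6-C4 rising to a double bond. As drawn, from left to right, this step is a ring closure of an acyl azomethine ylide to a 4-oxazoline.

The reactant `[CH2:3]=[N+:8](C)[C-:6]([C:4](=[O:2])CC(C)C)C(F)(F)F` bears formal charges of opposite sign on neighbouring atoms, the positive one on N8 and the negative one on C6. C6 also carries the trifluoromethyl group, N8 a methyl group, and C4 a branched alkyl chain. The product `CC(C)CC1=C(C(F)(F)F)N(C)CO1` carries no formal charge and holds a five-membered ring with one oxygen and one nitrogen in it. What the structures leave open is the height of the barrier, the place of the transition state on the path and the extent of the new bond there.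

For the energies of this path, unless something else is named, barriers are counted from the minimum at the reactant end of the path and given in electronic energy, in the gas phase, at B3LYP-D3(BJ)/def2-SVP. Where the extent of a bond is at issue, bond orders are Wiberg bond orders in the IAO basis. The path runs in one stage. On the climb, the pair to watch is C3 and O2: at 24% of the stretch of the path in which the bonds change, the electronic energy at B3LYP-D3(BJ)/def2-SVP in the gas phase is 2.9 kcal/mol above the minimum at the reactant end of the path, with C3-O2 at 2.27 Å (bond order 0.22).

Where does the transition state lie? The transition state is reached at 44% of the stretch of the path in which the bonds change. And how high does it stand? In the calculation the climb comes out as a 3.5 kcal/mol barrier at B3LYP-D3(BJ)/def2-SVP in the gas phase, in electronic energy, above the minimum at the reactant end of the path. Beside it stands a 1.3 kcal/mol barrier at ωB97M-V/def2-TZVP//B3LYP-D3(BJ)/def2-SVP in the gas phase, in electronic energy, above the minimum at the reactant end of the path.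

How far has the forming bond C3-O2 changed at that transition state? At the transition state the forming bond stands at 30% of its change in bond order; under 40% counts as early and over 60% as late, so it is early; the per cent of the stretch measures something else, the place on the way. Where on the path does C3-O2 reach the middle of its change? C3-O2 is half changed at 62% of the stretch of the path in which the bonds change.

Then C3 and O2 are the atoms to read once again: at 97% of the stretch of the path in which the bonds change, the electronic energy at B3LYP-D3(BJ)/def2-SVP in the gas phase is 7.9 kcal/mol below the minimum at the reactant end of the path, with C3-O2 at 1.52 Å (bond order 0.85). Further on, the path goes on beyond the point at 97% of that stretch: the energy there is still 3.3 kcal/mol above the minimum at the product end of the path. Over the whole step the calculation gives a reaction energy of -11.2 kcal/mol at B3LYP-D3(BJ)/def2-SVP in the gas phase, in electronic energy, between the minima at the two ends of the path. With the geometries unchanged, a better level, ωB97M-V/def2-TZVP, gives this step a reaction energy of -18.3 kcal/mol.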